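Two bonds have to be made in `COC(=O)[c:8]1[n:1][cH:9][cH:7][n:2][n:4]1.C[Se][CH:11]=[CH2:10]>>COC(=O)[C@:8]12[N:1]=[CH:9][C@H:7]([N:2]=[N:4]1)[CH2:10][C@H:11]2[Se]C`: C8-C11 and C7-C10, and none has to be broken. The step drawn here, read from left to right, is a Diels-Alder reaction of an azine with an alkene. The azine `COC(=O)[c:8]1[n:1][cH:9][cH:7][n:2][n:4]1` is a six-membered ring of three nitrogen atoms, N1, N2 and N4, and three carbon atoms, C7, C8 and C9, in which N2 and N4 are neighbours and C8 stands between N1 and N4. The alkene `[CH2:10]=[CH:11][Se]C` has a terminal methylene carbon, C10, and a carbon C11 that bears one hydrogen and a selenium atom with a methyl group on it. The product `COC(=O)[C@@:8]12[N:1]=[CH:9][C@@H:7]([CH2:10][C@H:11]1[Se]C)[N:2]=[N:4]2` is a single bicyclic molecule with C8 and C7 as bridgeheads, linked by three bridges of two atoms each: N1 and C9, N4 and N2, C11 and C10. C11-C10 drops to a single bond. N4-N2 rises to a double bond, and so does N1-C9. C8-N4, C8-N1, N2-C7 and C9-C7 are single bonds on the product side. At the new bond C8-C11, a methyl ester group sits on C8 and the selenium atom on C11. At the new bond C7-C10, C7 bears one hydrogen and C10 two. Reaction energies are differences between the separate, relaxed molecules of the two sides; all energies are electronic energies in the gas phase; the geometries come from B3LYP-D3(BJ)/def2-SVP and stay the same at both levels. This step's reaction energy reads -5.7 kcal/mol at B3LYP/def2-SVP and -17.8 kcal/mol at B3LYP-D3(BJ)/def2-SVP; that is a shift of -12.1 kcal/mol. Within the class, over 586 counted steps, the shift has its median at -10.4 kcal/mol; -12.3 kcal/mol to -8.6 kcal/mol holds eight of ten; this step, one of those counted, lies inside that span. Given a further step of the class, take 10.4 kcal/mol off its reaction energy at B3LYP/def2-SVP to estimate the one at B3LYP-D3(BJ)/def2-SVP; the margin is 1.9 kcal/mol, as far as that span reaches from the median; the margin tells how well the one level can stand in for the other in this class, not how accurate either is. On this step: -5.7 kcal/mol less 10.4 kcal/mol gives -16.1 kcal/mol; the value computed at B3LYP-D3(BJ)/def2-SVP is -17.8 kcal/mol; 1.7 kcal/mol apart, inside the margin.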